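Start with the bonds to make and break in `C[C-:4]=[N+:8]=[C:7](N)[CH2:1][CH3:3]>>C[C:4](=[N:8][C:7](N)=[CH2:1])[CH3:3]`. C3-C4 forms. C3-C1 breaks. The steps of one class all share one pattern of changing bonds between the same elements; in this step a carbon-carbon bond forms, a carbon-carbon bond breaks, a carbon-carbon single bond becomes a double bond and a carbon-nitrogen double bond becomes a single bond; the members are steps that start from one molecule, taken from a public data set and computed anew. In the steps of one class the same bonds change and the same ones share an atom; the members have at most 9 non-hydrogen atoms. The reactant is an open chain of seven non-hydrogen atoms, neutral overall, with two cumulated double bonds running from C4 through N8 to C7. N8 carries a formal positive charge and C4 a formal negative charge. C4 holds one methyl group and no hydrogen. C7 holds an amino group and an ethyl group, whose methylene carbon is C1 and whose methyl carbon is C3. The atoms C1, C7, N8 and C4 make a run of four, with C3 attached at the C1 end. In this step the methyl group C3 leaves C1 and ends up on C4, at the other end of that run. C7-C1 rises to a double bond, and C7-N8 drops to a single bond. The product, `[CH2:1]=[C:7](N)[N:8]=[C:4](C)[CH3:3]`, is new in three things: C4 now bears two methyl groups, C1 is a terminal methylene, and the formal charges are gone. Electronic energies in the gas phase, barriers from the minimum at the reactant end of the path; both levels on geometries from B3LYP-D3(BJ)/def2-SVP. The barrier of this step: 57.3 kcal/mol at B3LYP-D3(BJ)/def2-SVP; 58.6 kcal/mol at ωB97M-V/def2-TZVP; the move, +1.3 kcal/mol. In its class, 38 steps computed alike, the same change comes to +0.7 kcal/mol in the median and to between -3.6 kcal/mol and +3.0 kcal/mol in eight of ten: this step lies inside that span. Here the allowance outweighs the class's median move, +0.7 kcal/mol; for a next step of this class computed alike, add the class's median to its barrier at B3LYP-D3(BJ)/def2-SVP and allow 4.3 kcal/mol either way for the barrier at ωB97M-V/def2-TZVP: of the steps counted, eight of ten or more bear that out. If nothing is added, this step's barrier at B3LYP-D3(BJ)/def2-SVP is 1.3 kcal/mol off the one at ωB97M-V/def2-TZVP; the sum with the median, 58.0 kcal/mol, is 0.6 kcal/mol off, within the allowance. This step is itself among the 38 steps counted.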